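In `Br/[CH:7]=[CH:8]/[CH:4]=[CH2:5].Fc1cccc(C[CH:1]=[O:2])c1>>Fc1cccc(C[C@H:1]2[CH2:5][CH:4]=[CH:8][C@H:7](Br)[O:2]2)c1`, a bromine atom sits on C7, at one end of the four-carbon chain, and C5, at the other end, is a plain methylene end. The aldehyde carbon C1 carries a hydrogen and a methylene link to a benzene ring with fluorine in the meta position. O2 is bonded to C1 alone.

Which bonds must change to reach the product? Two bonds form, C1-C5 and C7-O2. C4-C8 rises to a double bond. C5-C4 and C8-C7 each drop to a single bond, and C1-O2 drops to a single bond as well. The product holds a six-membered ring of O2 and five carbons, with O2 flanked by C1 and C7. Bromine stays on C7, and the fluorinated ring stays tied through its methylene link to C1.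

As drawn, from left to right, this step is a hetero-Diels-Alder reaction of a diene with a heterodienophile.

Where do the structures of the path come from? The saddle point and the minima on both sides were optimised at B3LYP-D3(BJ)/def2-SVP. The saddle point is exo, and its reacting atoms form a ring of six atoms. The levels PBE0-D3(BJ)/def2-SVP and ωB97X-D/def2-SVP enter as single points on those optimised structures.

That leaves three open questions. What does each change of level do to the barrier, how high is the barrier at each level, and what reaction energy goes with the step? As a convention for all that comes, energies are given in electronic energy at B3LYP-D3(BJ)/def2-SVP in the gas phase and a barrier is counted from the separated molecules, unless something else is named.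

Start with the changes of level, one name after the other. Taking the first of the two single-point levels, from B3LYP-D3(BJ)/def2-SVP to PBE0-D3(BJ)/def2-SVP//B3LYP-D3(BJ)/def2-SVP the barrier, counted from the separated molecules, falls by 2.0 kcal/mol; both barriers are in electronic energy in the gas phase. Turning to the second, from B3LYP-D3(BJ)/def2-SVP to ωB97X-D/def2-SVP//B3LYP-D3(BJ)/def2-SVP the barrier, counted from the separated molecules, rises by 3.6 kcal/mol; both barriers are in electronic energy in the gas phase.

With the shifts settled, what are the barriers themselves for this ring closure? For the bromodiene and the aldehyde, the barrier in electronic energy above the separated molecules in the gas phase, always with the saddle point and the minima on both sides as optimised at B3LYP-D3(BJ)/def2-SVP, comes to 17.6 kcal/mol at B3LYP-D3(BJ)/def2-SVP, 15.6 kcal/mol at PBE0-D3(BJ)/def2-SVP and 21.2 kcal/mol at ωB97X-D/def2-SVP.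

Now the end of the path: what energy separates the two starting molecules from the ring? The step carries a -35.5 kcal/mol reaction energy at B3LYP-D3(BJ)/def2-SVP in the gas phase, in electronic energy, between the separate, relaxed molecules of the two sides. Next comes a -43.0 kcal/mol reaction energy at PBE0-D3(BJ)/def2-SVP//B3LYP-D3(BJ)/def2-SVP in the gas phase, in electronic energy, between the separate, relaxed molecules of the two sides. The third value is a -39.3 kcal/mol reaction energy at ωB97X-D/def2-SVP//B3LYP-D3(BJ)/def2-SVP in the gas phase, in electronic energy, between the separate, relaxed molecules of the two sides.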